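The case pairs `[CH2-:9][N+:8]#[C:5]C`, a three-atom unit running from the methylene carbon C9 through the nitrogen N8 to the carbon C5, with the alkene `[CH2:1]=[CH:6]N(C)C`. As drawn, C9 carries the formal negative charge and two hydrogens, N8 carries the formal positive charge, and C5 bears a methyl group. In the alkene, C6 bears the dimethylamino group, while C1 is an unsubstituted methylene end. The product `CC1=NCC[C@@H]1N(C)C` is a five-membered ring. In it the methyl-bearing carbon and the amino-bearing carbon are neighbours, and the two methylene carbons are neighbours as well. With labels the reaction is `C[C:5]#[N+:8][CH2-:9].CN(C)[CH:6]=[CH2:1]>>CN(C)[C@@H:6]1[C:5](C)=[N:8][CH2:9][CH2:1]1`.

Two bonds form: C5-C6 is a new bond between the two substituted carbons, and C9-C1 is a new bond between the two methylene ends. The alkene bond C6-C1 drops to a single bond, and the triple bond C5-N8 drops to a double bond.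

The drawn structures leave several matters open. Do the two new bonds change together or one after the other? Where on the path does the transition state lie? How high is the barrier? Each of these is taken up below, in a walk from the reactant end of the path toward the product end.

Two conventions come beforehand. Throughout, charges are IAO charges and bond orders are Wiberg bond orders in the IAO basis. In addition, energies are given in electronic energy at B3LYP-D3(BJ)/def2-SVP in the gas phase, unless something else is named, and a barrier is counted from the complex of the two partners.

The place to begin is the reactant end of the stretch, where the separations of the two carbon pairs and the energy of the system are the quantities of interest. In the calculation, 2% into the stretch of the path in which the bonds change, the electronic energy at B3LYP-D3(BJ)/def2-SVP in the gas phase stands at 8.9 kcal/mol above the complex of the two partners; C5-C6 is 2.67 Å long (bond order 0.06), C9-C1 is 2.92 Å long (0.05).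

The next thing to look at is the top of the profile. How high does it stand? The computed path has a barrier of 14.9 kcal/mol in electronic energy above the complex of the two partners at B3LYP-D3(BJ)/def2-SVP in the gas phase. A single-point evaluation on the same geometries yields a barrier of 16.1 kcal/mol in electronic energy above the complex of the two partners at ωB97M-V/def2-TZVP//B3LYP-D3(BJ)/def2-SVP in the gas phase. As for its position, the transition state lies at 38% of the stretch of the path in which the bonds change.

Beyond the top, attention returns to the two carbon pairs, and a point in the middle of the stretch allows both contacts to be inspected side by side, each with its length and its bond order. There, 50% into the stretch of the path in which the bonds change, the electronic energy at B3LYP-D3(BJ)/def2-SVP in the gas phase stands at 11.9 kcal/mol above the complex of the two partners; C5-C6 is 2.22 Å long (bond order 0.42), C9-C1 is 2.30 Å long (0.48).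

What remains is the matter of sequence. The two contacts differ in their surroundings as drawn: one joins carbons bearing a methyl and a dimethylamino group, the other joins two methylene carbons. Does one of them take the lead? On this the analysis of the bond orders is explicit: along the path C9-C1 and C5-C6 change together.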